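On seeing `[H]/N=C\C` and `C=CC#N` side by side, the forecaster pictured a group transfer through a ring of six reacting atoms. That first thought is where these notes begin, and I want the bookkeeping clear for later use.

What the drawn structures say, read off `[H]/[N:7]=[CH:8]\C.N#[C:4][CH:5]=[CH2:2]>>C[CH2:8][NH:7][C:4]#N.[CH:2]#[CH:5]`. Among the reactants, the cyano carbon C4 is bonded to C5, and H2 is bonded to C2. In the products, C4 is bonded to the nitrogen N7 and H2 to the carbon C8, giving `C[CH2:8][NH:7][C:4]#N`, with `[CH:2]#[CH:5]` as the second molecule. Two bonds form, C8-H2 and N7-C4. Two bonds break, C2-H2 and C5-C4. The ring at the saddle point consists of H2, C2, C5, C4, N7 and C8.

Now the forecaster's reasoning, kept short. The forecaster reasoned that the linear cyano group could reach the lone pair on nitrogen while C5 kept its grip on it. It therefore expected the new nitrogen-carbon contact to be long and stretched at the transition state. The forecaster judged the hydrogen transfer to be the more demanding motion. It reasoned that a vinylic bond to hydrogen is strong and that the imine carbon would be only a weak electrophile, with the methyl group expected to add some resistance. From this it expected the breaking bond to hydrogen to be clearly stretched, with the hydrogen expected to sit closer to C2 than to C8. On the barrier, the forecaster argued that the cyclic arrangement should give some stabilisation. It also thought that four changing bonds and a poor hydrogen donor should keep the barrier high. The forecaster assumed that bond making and bond breaking would be roughly balanced, and it guessed a central transition state.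

Next, what the calculation gives, geometry before energy. The saddle point shows 1.33 Å for C8-H2 and 1.45 Å for N7-C4 and 1.34 Å for C2-H2 and 1.84 Å for C5-C4 at the transition state. For the electronic picture a definition is needed: the charges are IAO charges and the bond orders are of Wiberg's kind, in the IAO basis, at B3LYP-D3(BJ)/def2-SVP on the data set's geometries. On the two forming bonds: the bond order of N7-C4 at the transition state, 0.94, is larger than that of C8-H2, 0.48. On the two breaking bonds: the bond order of C2-H2 at the transition state, 0.45, is smaller than that of C5-C4, 0.52. The two bonds that only shift in order come out as C5-C2 with a bond order of 2.27 at the transition state and C8-N7 with a bond order of 1.22. On how far each forming bond has come: N7-C4 stands at 78% of its change in bond order, and C8-H2 stands at 51% of its change in bond order. For the other three bonds set against each other: at the transition state, C8-H2, C2-H2 and C5-C4 are about equally far along. As an average: the four forming and breaking bonds have made 59% of their change in bond order on average at the transition state. The charges on the transferred carbon and its new partner are 0.14 e on C4 and -0.28 e on N7.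

The question of height comes now, and it needs a convention: barriers are counted from the separate reactants, each as the data set optimised it on its own; unless something else is named they are given in electronic energy, in the gas phase, at B3LYP-D3/TZVP. The saddle point and the energies, at B3LYP-D3/TZVP, come from the RGD1 data set, which assigned the saddle point to this reaction with a trained classifier and reports no path followed from it at a DFT level; ours, on the data set's geometries, are the bond orders and charges, at B3LYP-D3(BJ)/def2-SVP. For the forward direction the calculation gives a barrier in electronic energy at B3LYP-D3/TZVP in the gas phase (above the separate reactants, each as the data set optimised it on its own) that comes to 80.1 kcal/mol. Between the two sides it gives a 27.4 kcal/mol reaction energy in electronic energy at B3LYP-D3/TZVP in the gas phase (between the molecules of the two sides, each as the data set optimised it on its own). For the way back it gives a 52.7 kcal/mol reverse barrier in electronic energy at B3LYP-D3/TZVP in the gas phase (above the separate products, each as the data set optimised it on its own).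

Finally the verdicts, item by item. On the new bond to nitrogen: the blind forecast of 1.90 Å for N7-C4 at the transition state was 0.45 Å too long. On the breaking bond to hydrogen: the forecast of 1.35 Å for C2-H2 was 0.01 Å too long, which counts as a hit. On the position of the saddle point: the blind forecast that the transition state would be central holds: the saddle point is central. On the barrier: the blind forecast of 48.0 kcal/mol for the barrier in electronic energy at B3LYP-D3/TZVP in the gas phase (above the separate reactants, each as the data set optimised it on its own) was 32.1 kcal/mol too low.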